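The bonds to be made and broken are read from this reaction: `C[c:4]1[n:3][n:8](-c2c(F)c(F)c(F)c(F)c2F)[c:9](=O)[o:5]1>>C[C:4]#[N+:3][N-:8]c1c(F)c(F)c(F)c(F)c1F.O=[C:9]=[O:5]`. As drawn, from left to right, this step is a loss of carbon dioxide from a 1,3,4-oxadiazol-2(3H)-one to a nitrile imine. C4-O5 and N8-C9 are the two bonds that break, and no pair of atoms that starts apart ends up joined by a new bond.

The reactant is a five-membered ring; read round it as C4, N3, N8, C9, O5 and back to C4. The ring holds three heteroatoms: the adjacent nitrogens N3 and N8, and the oxygen O5. In the Kekulé form C4 is double-bonded to N3 and also bears a methyl group, while N3 carries no substituent beyond its two ring neighbours. N8 bears a pentafluorophenyl group, a benzene ring with fluorine on each of the five carbons other than the one attached to N8. C9 is a carbonyl carbon, with its oxygen outside the ring and N8 and O5 as its ring neighbours. O5 links C9 to C4.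

The two breaking bonds divide the ring into a three-atom fragment, C4, N3 and N8, and a two-atom fragment, C9 and O5. The carbonyl oxygen stays on C9. In the carbon dioxide, C9-O5 has risen to a double bond, so C9 now bears two double bonds to oxygen. In the other product, C4 keeps its methyl group and has a triple bond to N3. N3 carries a formal positive charge, and N8, still bearing the pentafluorophenyl group, carries a formal negative charge.

Barriers from the reactant at its lowest located minimum, in electronic energy, in the gas phase, on geometries optimised at B3LYP-D3(BJ)/def2-SVP. The barrier of this step: 50.9 kcal/mol at B3LYP-D3(BJ)/def2-SVP; 56.4 kcal/mol at ωB97M-V/def2-TZVP; the move, +5.5 kcal/mol. Its class, 35 steps computed alike, has a median of +5.6 kcal/mol for that change, with eight of ten from +5.1 kcal/mol to +6.7 kcal/mol: this step lies inside that span. Add the class's median to a barrier at B3LYP-D3(BJ)/def2-SVP: in eight of ten or more of these steps the sum lay within 1.1 kcal/mol of the barrier at ωB97M-V/def2-TZVP; on a next step of the class allow for as much. For this step the sum is 56.5 kcal/mol and the barrier at ωB97M-V/def2-TZVP 56.4 kcal/mol: 0.1 kcal/mol apart, within the allowance.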